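`CCO[C:5]1=[C:10](Cl)[C:1](=[O:6])[C:8](=[O:7])[O:2]1>>CCO[C:5]([C:10](Cl)=[C:1]=[O:6])=[O:2].[C-:8]#[O+:7]`

`CC(C)[C:5]1=[C:10](Cl)[C:1](=[O:6])[C:8](=[O:7])[O:2]1>>CC(C)[C:5]([C:10](Cl)=[C:1]=[O:6])=[O:2].[C-:8]#[O+:7]`

The two reactions drawn here belong to one class: read from left to right, each is a loss of carbon monoxide from a furan-2,3-dione to an alpha-oxoketene.

In the ethoxy member and the isopropyl member alike, the ring, the chlorine and the bonds that break are the same. Each reactant is a five-membered ring holding one oxygen and two adjacent carbonyl groups. The ring runs from O2 through C5, C10, C1 and C8 back to O2. C5 and C10 share the ring double bond, chlorine stands on C10, C1 carries the carbonyl oxygen O6, and C8 carries the carbonyl oxygen O7. Two bonds break, O2-C8 and C8-C1, and C8 departs with O7. In the open chain that stays behind, O2-C5 rises to a double bond, C10-C5 drops to a single bond and C1-C10 rises to a double bond; in the departing carbon monoxide, C8-O7 rises to a triple bond. The one group that is changed stands on C5: an ethoxy group, bonded through its oxygen, in the ethoxy member, and an isopropyl group, bonded through its central carbon, in the isopropyl member. C5 keeps both its ring neighbours, and one of them, O2, is an end of the breaking O2-C8 bond; the group therefore sits next to an atom that loses a bond. The products are an open-chain oxoketene and carbon monoxide. The carbonyl at C5 of that oxoketene is an ester carbonyl in the ethoxy member and a ketone carbonyl in the isopropyl member.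

Which barrier is the lower is said only for gaps over 1.0 kcal/mol; both levels use one set of geometries, optimised at B3LYP-D3(BJ)/def2-SVP; for either member a barrier is the height above the reactant at its lowest located minimum; the barriers are given in electronic energy, in the gas phase.

The ethoxy member comes to a barrier of 21.1 kcal/mol at M06-2X/def2-TZVP, the isopropyl member to one of 31.9 kcal/mol; the gap is 10.8 kcal/mol, and the lower barrier is the ethoxy member's.

At ωB97M-V/def2-TZVP, the ethoxy member has a barrier of 20.1 kcal/mol and the isopropyl member one of 31.0 kcal/mol; the gap is 10.9 kcal/mol, and the lower barrier is the ethoxy member's.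

Between M06-2X/def2-TZVP and ωB97M-V/def2-TZVP the two barriers move by -1.0 kcal/mol (the ethoxy member) and -0.9 kcal/mol (the isopropyl member): the gap (the isopropyl member's barrier less the ethoxy member's) goes from +10.8 kcal/mol to +10.9 kcal/mol and so moves by 0.1 kcal/mol.

Across 391 counted pairs of 284 reactions in this class, 1.2 kcal/mol is the median size of a barrier's move and 0.2 kcal/mol that of a gap's; eight of ten gaps move by 0.6 kcal/mol or less; where the gap is called at M06-2X/def2-TZVP, in 226 pairs, the order holds at ωB97M-V/def2-TZVP in 213, turns in none and is too close to call in 13; this pair is among those counted.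

Turning to a further pair of the class, take the gap at M06-2X/def2-TZVP as the estimate of the gap at ωB97M-V/def2-TZVP, usually to within 0.6 kcal/mol; against a gap's 0.2 kcal/mol, a barrier's own median move is 1.2 kcal/mol: twice as much or more; these numbers are on the change of level alone, not on how true either level is.

Worked on this pair: a move of 0.1 kcal/mol, within the allowance of 0.6 kcal/mol; and the order stands: the lower barrier is the ethoxy member's at M06-2X/def2-TZVP and at ωB97M-V/def2-TZVP.

How often such an estimate holds was counted on some computed cases of the class; for further cases it may hold less often.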